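`Fc1ccc([N:3]=[N+:4]=[N-:2])cc1.COC[CH:8]=[CH2:7]`

Bonds to track: N3-C7 forms and N2-C8 forms. Nothing is marked as breaking. The two molecules are the azide `Fc1ccc([N:3]=[N+:4]=[N-:2])cc1` and the alkene `COC[CH:8]=[CH2:7]`, and they end up as `COC[C@H:8]1[N:2]=[N:4][N:3](c2ccc(F)cc2)[CH2:7]1`.

Reading the labels. N3 is the azide nitrogen that carries the fluorophenyl ring, N4 is the middle nitrogen with the formal positive charge, N2 is the terminal nitrogen with the formal negative charge. C7 is the methylene end of the alkene, and C8 is the carbon that bears the methoxymethyl group. The aryl-bearing nitrogen therefore goes to the unsubstituted end, and the terminal nitrogen goes to the substituted carbon. C7-C8 drops to a single bond. N3-N4 drops to a single bond as well. In the drawn product the formal charges are gone and C8 is a stereocentre.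

At the saddle point the reacting atoms N3, N4, N2, C8 and C7 form a ring of five atoms. The geometries, meaning the saddle point and the minima on both sides, were optimised at B3LYP-D3(BJ)/def2-SVP in the gas phase. The other levels are single points on those geometries.

Questions for myself. How high is the barrier at the geometry's own level? What does the same saddle point give with the dispersion term left out, and what with the triple-zeta basis set? What does each level give for the reaction energy?

Convention, said once: unless something else is named, an energy here is an electronic energy at B3LYP-D3(BJ)/def2-SVP in the gas phase, and a barrier is counted from the separated molecules.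

Barriers: on the geometries optimised at B3LYP-D3(BJ)/def2-SVP, the saddle point's and those of the minima on both sides, the barrier in electronic energy above the separated molecules in the gas phase comes to 11.8 kcal/mol at B3LYP-D3(BJ)/def2-SVP, 19.8 kcal/mol at B3LYP/def2-SVP and 15.9 kcal/mol at B3LYP-D3(BJ)/def2-TZVP.

Reaction energies next, same order of levels. For the geometry's own level the calculation finds a reaction energy in electronic energy between the separate, relaxed molecules of the two sides at B3LYP-D3(BJ)/def2-SVP in the gas phase that comes to -31.0 kcal/mol. The single point minus the dispersion term has a reaction energy in electronic energy between the separate, relaxed molecules of the two sides at B3LYP/def2-SVP//B3LYP-D3(BJ)/def2-SVP in the gas phase that comes to -23.9 kcal/mol. The third entry is a reaction energy in electronic energy between the separate, relaxed molecules of the two sides at B3LYP-D3(BJ)/def2-TZVP//B3LYP-D3(BJ)/def2-SVP in the gas phase that comes to -23.6 kcal/mol.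

Now the shifts of the barrier, for quick reference when I meet this number quoted somewhere. Set against B3LYP-D3(BJ)/def2-SVP, B3LYP/def2-SVP//B3LYP-D3(BJ)/def2-SVP raises the barrier, counted from the separated molecules, by 8.0 kcal/mol, both in electronic energy in the gas phase. Set against B3LYP-D3(BJ)/def2-SVP, B3LYP-D3(BJ)/def2-TZVP//B3LYP-D3(BJ)/def2-SVP raises the barrier, counted from the separated molecules, by 4.1 kcal/mol, both in electronic energy in the gas phase.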